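`C1CC[S:3]C1.N#Cc1cccc([C:7](=[O:1])[O:6][OH:5])c1`

Study notes, this step. Groups at the reacting atoms, as drawn: S3 sits in a saturated five-membered ring, four carbons plus the sulfur, with a methylene carbon on either side of it and nothing else attached. Its partner is a peracid on a benzene ring: C7 is double-bonded to O1 and single-bonded to O6, O6 is joined to O5, and O5 carries H5. C7 is attached directly to the aromatic ring, and a cyano group stands on the ring carbon meta to the one bearing C7, so the cyano group touches none of the named atoms. The whole thing: `C1CC[S:3]C1.N#Cc1cccc([C:7](=[O:1])[O:6][OH:5])c1>>C1CC[S:3](=[O:5])C1.N#Cc1cccc([C:7]([OH:1])=[O:6])c1`. The step drawn here, read from left to right, is an oxidation of a sulfide or thiophene at sulfur by a peracid. Six named atoms carry every change: S3, O5, O6, C7, O1 and H5. The ring carbons, the benzene ring and the cyano group stay as drawn on both sides. Start at the peroxy link: O5-O6 breaks, and O5 gives up its hydrogen as O5-H5 breaks. O5 is the outer oxygen of the chain, and it is the atom that crosses to sulfur: S3-O5 forms, drawn as a double bond. H5 lands on the carbonyl oxygen: H5-O1 forms. At C7 the two oxygens swap roles: O6-C7 rises to a double bond and C7-O1 drops to a single bond. New in the products: a sulfoxide in the five-membered ring, S3 bearing O5 beside its two ring carbons, and a carboxylic acid group on C7, with O6 as its carbonyl oxygen and O1 as its hydroxyl oxygen. Electronic energies in the gas phase, barriers from the complex of the two partners; both levels on geometries from B3LYP-D3(BJ)/def2-SVP. The barriers here count from the complex to which the two molecules first bind: at B3LYP-D3(BJ)/def2-SVP it lies 11.7 kcal/mol below them, and from them the barrier would read -0.3 kcal/mol, a negative number. The depth of the complex is no sharp number here: in a double-zeta basis close partners borrow each other's basis functions, and that lowers both the complex and the transition state by a few kcal/mol against the separated molecules. This step's barrier is 11.4 kcal/mol at B3LYP-D3(BJ)/def2-SVP and 17.3 kcal/mol at ωB97M-V/def2-TZVP: it moves by +5.9 kcal/mol. Its class, 75 steps computed alike, has a median of +6.7 kcal/mol for that change, with eight of ten from +6.0 kcal/mol to +8.0 kcal/mol: this step lies under the lower end of that span. A next step of this class computed alike: its barrier at B3LYP-D3(BJ)/def2-SVP plus the class's median, give or take 1.3 kcal/mol, is what to expect at ωB97M-V/def2-TZVP: it held in eight of ten or more of these steps. For this step too the sum came within the allowance: 18.1 kcal/mol, 0.8 kcal/mol from its barrier at ωB97M-V/def2-TZVP; the allowance is the longer of the span's two sides, so a step beyond the span's nearer end can still lie within the allowance; taken as it is, the barrier at B3LYP-D3(BJ)/def2-SVP misses that at ωB97M-V/def2-TZVP by 5.9 kcal/mol; this step is one of the 75 steps counted.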